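`[BH3-:7][NH3+:5].C[C:9](C)=[N:2]c1ccccc1Cl>>[BH2:7][NH2:5].C[CH:9](C)[NH:2]c1ccccc1Cl`

`[BH3-:7][NH3+:5].C[C:9](C)=[N:2]c1cccc(F)c1>>[BH2:7][NH2:5].C[CH:9](C)[NH:2]c1cccc(F)c1`

Read from left to right, both reactions drawn here are of one class: each is a transfer of two hydrogens from an amine borane to an imine.

Same in the 2-chlorophenyl member and the 3-fluorophenyl member: the amine borane, drawn with N5 bonded to B7, a formal plus on N5 and a formal minus on B7. H5 is one of the three hydrogens on N5, and H7 is one of the three on B7. The imine core is also shared: C9 carries two methyl groups and a double bond to N2. In both members, H5-N2 and H7-C9 form, while H5-N5 and B7-H7 break. C9-N2 drops to a single bond.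

The one thing changed is the aryl group on N2. N2 gains a bond, and the ring is attached directly to it. Each halogen is further off. The 2-chlorophenyl member has chlorine on the ring carbon next to the one bonded to N2. The 3-fluorophenyl member has fluorine with one ring carbon between its own ring carbon and the one bonded to N2.

Products in each member: a neutral molecule in which B7 and N5 each keep two hydrogens, and an amine in which N2 holds the former H5, the aryl ring and C9, with the former H7 now on C9.

Which barrier is the lower is said only for gaps over 1.0 kcal/mol; the geometries come from B3LYP-D3(BJ)/def2-SVP for both kinds of energy, the harmonic frequencies from the same level; all barriers here come from one level, B3LYP-D3(BJ)/def2-SVP, in the gas phase; the zero of both barriers is the separated molecules; for the free energies every molecule counts as an ideal gas at 1 atm and 298.15 K; from two separated molecules a barrier in free energy also counts the free motion that is lost when the two move as one at the saddle point, which the electronic energy leaves out.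

The 2-chlorophenyl member's barrier stands at 6.4 kcal/mol and the 3-fluorophenyl member's at 5.3 kcal/mol in electronic energy; the 3-fluorophenyl member's is the lower by 1.1 kcal/mol.

The 2-chlorophenyl member comes to a barrier of 17.8 kcal/mol in free energy, the 3-fluorophenyl member to one of 16.6 kcal/mol; the gap is 1.2 kcal/mol, and the lower barrier is the 3-fluorophenyl member's.

From electronic energy to free energy the 2-chlorophenyl member's barrier moves by +11.4 kcal/mol and the 3-fluorophenyl member's by +11.3 kcal/mol; with its sign, as the 3-fluorophenyl member's barrier less the 2-chlorophenyl member's, the gap reads -1.1 kcal/mol and then -1.2 kcal/mol: a move of 0.1 kcal/mol.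

For the 78 pairs counted in this class, which 80 reactions make up, a gap moves by 0.6 kcal/mol in the median where a barrier moves by 10.5 kcal/mol (sizes alone), and by 1.1 kcal/mol or less in eight pairs of ten; counted over the 46 pairs whose gap is called in electronic energy: the same order in free energy in 34, the other order in none, too close to call in 12; this pair is one of those counted.

Turning to a further pair of the class, take the gap in electronic energy as the estimate of the gap in free energy, usually to within 1.1 kcal/mol; a barrier by itself moves by 10.5 kcal/mol in the median, at least twice as far as a gap (0.6 kcal/mol); these numbers are on the change of the kind of energy alone, not on how true the harmonic treatment is.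

Worked on this pair: a move of 0.1 kcal/mol, within the allowance of 1.1 kcal/mol; the pair's order holds: the 3-fluorophenyl member has the lower barrier in electronic energy and in free energy.

How often such an estimate holds was counted on some computed cases of the class; for further cases it may hold less often.

Outside that comparison, on the same geometries, the more reliable ωB97M-V/def2-TZVP gives electronic barriers of 14.4 kcal/mol for the 2-chlorophenyl member and 12.6 kcal/mol for the 3-fluorophenyl member.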